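Bonds to make and break in `O=[C:3]=[CH:1]/[CH:5]=[C:7](/c1ccc(F)cc1)[CH:8]=[CH2:9]>>O=[C:3]1[CH2:9][CH:8]=[C:7](c2ccc(F)cc2)[CH:5]=[CH:1]1`: one new bond has to form, C3-C9, and no bond breaks outright. The rest is a shift of bond orders along the chain. C3-C1 drops to a single bond. C1-C5 rises to a double bond. C5-C7 drops to a single bond. C7-C8 rises to a double bond. C8-C9 drops to a single bond. That makes six bonds to keep track of, counting the new one.

Walk the reactant `[CH2:9]=[CH:8]/[C:7](=[CH:5]\[CH:1]=[C:3]=O)c1ccc(F)cc1` from the oxygen end. The oxygen sits on C3, the central carbon of the ketene. C3 is double-bonded to C1, which carries one hydrogen. C1 is single-bonded to C5, and C5 is double-bonded to C7. C7 holds the fluorophenyl group and is also bonded to C8. C8 is double-bonded to the terminal methylene carbon C9.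

The step drawn here, read from left to right, is a six-electron ring closure of a dienylketene to a cyclohexa-2,4-dienone.

C3 and C9 are the two ends of the open chain, so joining them closes a ring through C1, C5, C7 and C8. The product `O=[C:3]1[CH:1]=[CH:5][C:7](c2ccc(F)cc2)=[CH:8][CH2:9]1` is a six-membered ring. In it, C3 keeps its oxygen as a ketone, C9 is a ring methylene with two hydrogens, and the fluorophenyl group stays on C7. The two ring double bonds are C1-C5 and C7-C8. None of the bonds inside the fluorophenyl group is among the six on my list.

Things to settle on the path: where along the stretch of bond change does the transition state lie, how high is it, how far has the new bond come there, and in how many stages do the bonds change?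

Conventions, for my later self: what follows is electronic energy at B3LYP-D3(BJ)/def2-SVP in the gas phase wherever nothing else is named, with each barrier counted from the minimum at the reactant end of the path. Charges are IAO charges and bond orders are Wiberg bond orders in the IAO basis.

Where does the top of the climb lie? The transition state comes at 39% of the stretch of the path in which the bonds change. The atoms to watch there are C3 and C9, the two ends of the chain: at 39% of the stretch of the path in which the bonds change the electronic energy at B3LYP-D3(BJ)/def2-SVP in the gas phase is 6.8 kcal/mol above the minimum at the reactant end of the path, with C3-C9 at 2.20 Å (bond order 0.28).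

How high is that, counted as a barrier? The calculation gives a barrier in electronic energy above the minimum at the reactant end of the path at B3LYP-D3(BJ)/def2-SVP in the gas phase that comes to 6.8 kcal/mol. Beside it stands a barrier in electronic energy above the minimum at the reactant end of the path at ωB97M-V/def2-TZVP//B3LYP-D3(BJ)/def2-SVP in the gas phase that comes to 10.7 kcal/mol.

And its position on the path, read from the bonds? Judged by how far the bond changes have come, the transition state is early.

Now the new bond on its own terms. For this bond, C3-C9 reaches half of its change at 55% of the stretch of the path in which the bonds change.

In how many stages do the six bonds change? Along the path the bonds change in one stage.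

Next, look again at the distance between C3 and C9, the bond that closes the ring: at 96% of the stretch of the path in which the bonds change the electronic energy at B3LYP-D3(BJ)/def2-SVP in the gas phase is 20.7 kcal/mol below the minimum at the reactant end of the path, with C3-C9 at 1.64 Å (bond order 0.91).

At 96% of that stretch the path is not yet at its end: the energy there lies 7.7 kcal/mol above the minimum at the product end of the path. The step has a reaction energy of -28.4 kcal/mol in electronic energy between the minima at the two ends of the path at B3LYP-D3(BJ)/def2-SVP in the gas phase.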